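`CC(C)(C)/[CH:1]=[N+:3](/C)[O-:9].FC(F)(F)[C:6]#[CH:4]`

Student: I keep seeing a barrier quoted for this cycloaddition, but how high is it, and how does the number depend on the level at which it is evaluated?

Tutor: Begin with the ring in which the bonds change. At the saddle point the reacting atoms C1, N3, O9, C4 and C6 form a ring of five atoms. Three of them come from `CC(C)(C)/[CH:1]=[N+:3](/C)[O-:9]`, where C1 carries the tert-butyl group, N3 carries a methyl group and a formal positive charge, and O9 carries the formal negative charge. The other two come from the alkyne `FC(F)(F)[C:6]#[CH:4]`, where C6 bears the trifluoromethyl group and C4 bears a hydrogen. Two bonds form: C1-C6 is a new bond and O9-C4 is a new bond. Within the partners, C1-N3 drops to a single bond, and the triple bond of the alkyne is drawn as a double bond in `CC(C)(C)[C@H:1]1[N:3](C)[O:9][CH:4]=[C:6]1C(F)(F)F`. In that product the trifluoromethyl group stands next to the carbon that holds the tert-butyl group, and the formal charges are gone.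

The saddle point and the minima on both sides were optimised at B3LYP-D3(BJ)/def2-SVP; every other level is a single point on those structures. What does each of the other levels do to the barrier, and by how much? What is the barrier at each level?

A convention comes before any energy: energies are given in electronic energy at B3LYP-D3(BJ)/def2-SVP in the gas phase, unless something else is named, and a barrier is counted from the separated molecules.

Take the shifts first, beginning with the level that shares its name with the geometry's own apart from the basis set. Set against B3LYP-D3(BJ)/def2-SVP, B3LYP-D3(BJ)/def2-TZVP//B3LYP-D3(BJ)/def2-SVP raises the barrier, counted from the separated molecules, by 6.0 kcal/mol, both in electronic energy in the gas phase. Next comes the remaining level. Set against B3LYP-D3(BJ)/def2-SVP, ωB97X-D/def2-TZVP//B3LYP-D3(BJ)/def2-SVP raises the barrier, counted from the separated molecules, by 8.1 kcal/mol, both in electronic energy in the gas phase.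

Now the barriers themselves, in that order of levels: keeping the structures of the saddle point and of the minima on both sides as B3LYP-D3(BJ)/def2-SVP gave them, the barrier in electronic energy above the separated molecules in the gas phase is 4.7 kcal/mol at B3LYP-D3(BJ)/def2-SVP, 10.7 kcal/mol at B3LYP-D3(BJ)/def2-TZVP and 12.8 kcal/mol at ωB97X-D/def2-TZVP.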